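The bonds to make and break are read off `CC(=O)[C:6]#[N+:8][N-:9]C.C[C@H](C(F)F)[CH:1]=[O:4]>>CC(=O)[C:6]1=[N:8][N:9](C)[C@H:1]([C@H](C)C(F)F)[O:4]1`: C6-O4 and N9-C1 form, O4-C1 drops to a single bond, and C6-N8 drops to a double bond.

As drawn, from left to right, this step is a 1,3-dipolar cycloaddition of a nitrile imine to a carbonyl group.

Partner A is `C[N-:9][N+:8]#[C:6]C(C)=O`, which bears C6, N8 and N9, and partner B is `C[C@@H]([CH:1]=[O:4])C(F)F`, which bears C1 and O4. C6 carries an acetyl group and N9 a methyl group. C1 is the carbon of an aldehyde group, and its neighbour is a stereogenic carbon with a methyl group and a difluoromethyl group. The product carries a five-membered ring, with the acetyl group still on C6 and the methyl group still on N9.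

What is open is how the two new bonds arise. How long are they at the saddle point? The optimised structure has 2.12 Å for C6-O4 and 2.14 Å for N9-C1 at the transition state. The finished ring has a C6-O4 distance of 1.38 Å at the product end of the path and an N9-C1 distance of 1.47 Å.

For what comes next, the bond orders are of Wiberg's kind, in the IAO basis, at B3LYP-D3(BJ)/def2-SVP. How far has each new bond come at the saddle point? This structure carries a C6-O4 bond order of 0.22 at the transition state and an N9-C1 bond order of 0.32. Along the existing framework, it has a C6-N8 bond order of 2.04, an O4-C1 bond order of 1.60 and an N9-N8 bond order of 1.45.

And where does this point lie between reactants and product? On average the two forming bonds stand at 27% of their change in bond order, and the saddle point is early.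

Does the path stop at an intermediate with only one new bond in place? The path runs in one stage, and along the path N9-C1 and C6-O4 change together.

How high is the climb? Unless something else is named, an energy here is an electronic energy at ωB97M-V/def2-TZVP on geometries from B3LYP-D3(BJ)/def2-SVP in the gas phase and a barrier is counted from the complex of the two partners. The calculation finds a barrier that comes to 11.4 kcal/mol in electronic energy above the complex of the two partners at ωB97M-V/def2-TZVP//B3LYP-D3(BJ)/def2-SVP in the gas phase.

What does it cost to bend each partner into shape? The electronic distortion energy of partner A at B3LYP-D3(BJ)/def2-SVP in the gas phase, 15.6 kcal/mol, is larger than that of partner B, 7.0 kcal/mol. Against that stands an electronic interaction energy of -22.8 kcal/mol between the two distorted partners at the transition state at B3LYP-D3(BJ)/def2-SVP in the gas phase.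

Which pairing of frontier orbitals lies closer in energy? The gap from the HOMO of partner B to the LUMO of partner A at B3LYP-D3(BJ)/def2-SVP, 5.8 eV, is larger than the gap from the HOMO of partner A to the LUMO of partner B at B3LYP-D3(BJ)/def2-SVP, 5.4 eV.

Where does the step end? It ends with a reaction energy that comes to -48.0 kcal/mol in electronic energy between the minima at the two ends of the path at ωB97M-V/def2-TZVP//B3LYP-D3(BJ)/def2-SVP in the gas phase.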